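As a bench chemist, I start with the frontier orbitals of the two molecules in this reaction: `Fc1ccc([C:3]#[N+:2][CH2-:5])cc1.C[C@@H](Cl)[CH:7]=[O:6]>>C[C@@H](Cl)[C@@H:7]1[C:3](c2ccc(F)cc2)=[N:2][CH2:5][O:6]1`. Partner A is `[CH2-:5][N+:2]#[C:3]c1ccc(F)cc1`, which bears N2, C3 and C5, and partner B is `C[C@@H](Cl)[CH:7]=[O:6]`, which bears O6 and C7. For partner A the calculation has the HOMO of partner A at -5.5 eV at B3LYP-D3(BJ)/def2-SVP and the LUMO of partner A at -1.6 eV at B3LYP-D3(BJ)/def2-SVP. Partner B comes with the HOMO of partner B at -7.4 eV at B3LYP-D3(BJ)/def2-SVP and the LUMO of partner B at -1.4 eV at B3LYP-D3(BJ)/def2-SVP. Pairing the filled orbital of one molecule with the empty orbital of the other gives two options, and the gap from the HOMO of partner B to the LUMO of partner A at B3LYP-D3(BJ)/def2-SVP, 5.9 eV, is larger than the gap from the HOMO of partner A to the LUMO of partner B at B3LYP-D3(BJ)/def2-SVP, 4.1 eV.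

The step drawn here, read from left to right, is a 1,3-dipolar cycloaddition of a nitrile ylide to a carbonyl group.

Now the drawing. Partner A is a chain of three atoms, C3, N2 and C5. C3 carries the fluorophenyl ring, N2 has the formal positive charge, and C5 is a methylene end with the formal negative charge. Partner B has its carbonyl group at C7 and O6, and the carbon next to C7 bears a chlorine, a methyl group and a hydrogen. Two bonds form, C3-C7 and C5-O6. C7-O6 drops to a single bond, and N2-C3 drops from a triple to a double bond. The product, `C[C@@H](Cl)[C@H]1OCN=C1c1ccc(F)cc1`, holds a five-membered ring.

That leaves several open questions. How close are the reacting atoms at the transition state? Do the two new bonds grow in step? Which partner gives up electrons, and what does the whole change cost?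

By bond order is meant the Wiberg bond order in the IAO basis, by charge the IAO charge, at B3LYP-D3(BJ)/def2-SVP. The optimised saddle point has 2.10 Å for C3-C7 and 2.43 Å for C5-O6 at the transition state. The product end has a C3-C7 distance of 1.53 Å at the product end of the path and a C5-O6 distance of 1.43 Å. Back at the saddle point, the calculation finds a bond order of 0.40 for C3-C7 at the transition state and a bond order of 0.16 for C5-O6. C3-C7 has made 36% of its change in bond order, and C5-O6 has made 15% of its change in bond order. C3-C7 is further along than C5-O6 at the transition state. Placed between the two ends of the path, this is an early transition state.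

Which partner gives electrons on the way there? Partner A has given up 0.30 e of charge at the transition state, and partner B has taken up 0.30 e of charge at the transition state. At O6 the path starts with a charge of -0.40 e on O6 at the reactant end of the path, and the saddle point has a charge of -0.51 e on O6 at the transition state.

Next comes the cost, and barriers are counted from the complex of the two partners; unless something else is named they are given in electronic energy, in the gas phase, at PBE0-D3(BJ)/def2-SVP//B3LYP-D3(BJ)/def2-SVP. What does it take to bend each molecule into shape? The electronic distortion energy of partner A at B3LYP-D3(BJ)/def2-SVP in the gas phase, 9.5 kcal/mol, and that of partner B, 10.1 kcal/mol, are about the same. Against this stands an electronic interaction energy of -25.2 kcal/mol between the two distorted partners at the transition state at B3LYP-D3(BJ)/def2-SVP in the gas phase.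

How high is the climb? With the saddle point and the minima on both sides kept as optimised at B3LYP-D3(BJ)/def2-SVP, the barrier in electronic energy above the complex of the two partners in the gas phase comes to 3.1 kcal/mol at B3LYP-D3(BJ)/def2-SVP, 3.3 kcal/mol at B3LYP-D3(BJ)/def2-TZVP, 3.5 kcal/mol at M06-2X/6-311+G(d,p), 4.2 kcal/mol at ωB97X-D/def2-TZVP and 1.5 kcal/mol at PBE0-D3(BJ)/def2-SVP.

And where does the step end? The path closes with a reaction energy in electronic energy between the minima at the two ends of the path at PBE0-D3(BJ)/def2-SVP//B3LYP-D3(BJ)/def2-SVP in the gas phase that comes to -57.7 kcal/mol.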